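The bonds to be made in `[Cl:9][C:2][Cl:7].CC(C)C(C)(C)[C:3]#[CH:6]>>CC(C)C(C)(C)[C:3]1=[CH:6][C@:2]1([Cl:9])[Cl:7]` are C2-C6 and C2-C3; the drawing has no bond to be broken. Every atom of the two reactants stays in the one product. As drawn, from left to right, this step is an addition of a singlet carbene to an alkyne (a cyclopropene forms).

The carbene `[Cl:9][C:2][Cl:7]` supplies C2, which carries Cl7 and Cl9 and has no other neighbour. The alkyne `CC(C)C(C)(C)[C:3]#[CH:6]` supplies C3 and C6, joined by a triple bond. C6 is the terminal carbon and carries one hydrogen. C3 carries a quaternary carbon, which in turn bears two methyl groups and an isopropyl group. The two alkyne carbons are therefore unlike: the two new bonds end at one carbon with a hydrogen and at one carbon with an alkyl group. The product `CC(C)C(C)(C)[C:3]1=[CH:6][C@:2]1([Cl:9])[Cl:7]` holds a three-membered ring. Its ring atoms are C2, C3 and C6, with a double bond between C3 and C6. C3 and C6 each gain a bond to C2 and stay bonded to each other. Both chlorines stay on C2, which ends with four bonds: two to chlorine and two to carbon. The quaternary carbon and its groups stay on C3 in the product, and the hydrogen stays on C6.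

Throughout, barriers are counted from the complex of the two partners; unless something else is named they are given in electronic energy, in the gas phase, at B3LYP-D3(BJ)/def2-SVP. Likewise, by bond order is meant the Wiberg bond order in the IAO basis, by charge the IAO charge. The path has a single stage. Along the path the atoms to watch are C2, C3 and C6. For the contacts of C2 with C6 and C3, at 3% of the stretch of the path in which the bonds change the electronic energy at B3LYP-D3(BJ)/def2-SVP in the gas phase is 1.3 kcal/mol above the complex of the two partners, with C2-C6 at 2.85 Å (bond order 0.09), C2-C3 at 2.67 Å (0.07). Where does the transition state lie? The transition state comes at 40% of the stretch of the path in which the bonds change. How high does the transition state stand? Its height in the calculation is a 3.3 kcal/mol barrier in electronic energy above the complex of the two partners at B3LYP-D3(BJ)/def2-SVP in the gas phase. Beside it stands a 6.3 kcal/mol barrier in electronic energy above the complex of the two partners at ωB97M-V/def2-TZVP//B3LYP-D3(BJ)/def2-SVP in the gas phase. How far have the two forming bonds come at the transition state? The two forming bonds have made 25% of their change in bond order at the transition state, on average: by that measure (under 40% early, over 60% late) it is early; where it lies on the way, in per cent of the stretch, is another measure. How long are C2-C6 and C2-C3 on the product side of the transition state? At 97% of the stretch of the path in which the bonds change the electronic energy at B3LYP-D3(BJ)/def2-SVP in the gas phase is 46.6 kcal/mol below the complex of the two partners, with C2-C6 at 1.68 Å (bond order 0.92), C2-C3 at 1.47 Å (1.00). At 97% of that stretch the path is not yet at its end: the energy there lies 21.9 kcal/mol above the minimum at the product end of the path. The calculation gives a reaction energy of -68.5 kcal/mol in electronic energy between the minima at the two ends of the path at B3LYP-D3(BJ)/def2-SVP in the gas phase.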